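What could the forecaster see, and what was hidden from it? Hidden were all the numbers of the calculation. Visible were the structures, the bonds that change, the level and the medium. The step as drawn is `CC(C)(C)[NH:3]/[N:4]=[CH:5]\[CH2:8]C>>CC(C)(C)[N:3]=[N+:4]=[CH-:5].C[CH3:8]`. Reading the left side, N3 bears H3 and the tert-butyl group, N4 links N3 to C5 through a double bond to C5, and C5 bears C8, the methylene end of the ethyl group. C8-H3 forms, while C8-C5 and N3-H3 break, and N3-N4 rises to a double bond. The drawn products are `[CH-:5]=[N+:4]=[N:3]C(C)(C)C` and `C[CH3:8]`. At the transition state the reacting atoms H3, N3, N4, C5 and C8 form a ring of five atoms.

Three questions stand open at such a drawing: how high the barrier is, how long the changing bonds are at the transition state, and where that state lies on the path. The forecaster reasoned that C8-C5 and N3-H3 would both be strong bonds to give up, with only C8-H3 and the new nitrogen-nitrogen pi bond coming in return. It reasoned that the nitrile imine product would be high in energy, so the reaction should run uphill. The forecaster thought that a ring of five atoms would forbid a linear path for the hydrogen. The forecaster inferred a figure for the barrier from these costs. For the transition state it expected C8-C5 to be stretched well beyond a normal single bond, with the fragments still interacting. It expected C8-H3 to be still somewhat long, since the hydrogen should be shared between nitrogen and carbon. The forecaster concluded that the transition state would be late, since bond breaking should be substantial, the hydrogen should be still in transit and the reaction should be endothermic.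

Before any energy can be weighed, its terms must be fixed: energies are given in electronic energy at ωB97M-V/def2-TZVP//B3LYP-D3(BJ)/def2-SVP in the gas phase, unless something else is named, and a barrier is counted from the minimum at the reactant end of the path. What does the whole step demand? It comes with a 44.7 kcal/mol reaction energy in electronic energy between the minima at the two ends of the path at ωB97M-V/def2-TZVP//B3LYP-D3(BJ)/def2-SVP in the gas phase. And what has to be climbed on the way? The calculation gives a barrier in electronic energy above the minimum at the reactant end of the path at ωB97M-V/def2-TZVP//B3LYP-D3(BJ)/def2-SVP in the gas phase that comes to 88.1 kcal/mol. The blind forecast of 56.0 kcal/mol for the barrier in electronic energy above the minimum at the reactant end of the path at ωB97M-V/def2-TZVP//B3LYP-D3(BJ)/def2-SVP in the gas phase came out 32.1 kcal/mol too low.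

Next, the geometry, starting with the link between the two carbons. The optimised structures have C8-C5 at 1.51 Å at the reactant end of the path and C8-C5 at 2.19 Å at the transition state. The forecast of 2.20 Å for C8-C5 came out 0.01 Å too long, which counts as a hit. What about the migrating hydrogen on its carbon side? The path has C8-H3 at 1.10 Å at the product end of the path and C8-H3 at 1.31 Å at the transition state. The forecast of 1.42 Å for C8-H3 came out 0.11 Å too long. Its nitrogen side shows N3-H3 at 1.02 Å at the reactant end of the path and N3-H3 at 1.41 Å at the transition state.

Distances need a second measure beside them: by bond order is meant the Wiberg bond order in the IAO basis, by charge the IAO charge, at B3LYP-D3(BJ)/def2-SVP. What do the bonds carry at the saddle point? The forming one has a bond order of 0.54 for C8-H3 at the transition state, and the two breaking ones have a bond order of 0.38 for C8-C5 and a bond order of 0.38 for N3-H3. The two remaining links of the ring carry a bond order of 2.01 for C5-N4 and a bond order of 1.35 for N3-N4. And the charges around the moving hydrogen? The calculation places -0.27 e on C8 at the reactant end of the path and -0.39 e on C8 at the transition state. The same two points of the path put 0.21 e on H3 at the reactant end of the path and 0.17 e on H3 at the transition state.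

How far has each of the three bonds come? C8-H3 has made 56% of its change in bond order, and C8-C5 has made 63% of its change in bond order. N3-H3 has made 58% of its change in bond order. The three forming and breaking bonds have made 59% of their change in bond order on average, with a synchronicity of 0.97 at the transition state. The path has a single stage. That leaves the place of the saddle point on the path. The blind forecast that the transition state would be late does not hold: this is a central transition state.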